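`CO[c:10]1[cH:7][cH:1][cH:8]c(=O)[o:6]1.CO[C:2]#[CH:5]>>CO[C@@:10]12[CH:7]=[CH:1][C@@H:8](C(=O)[O:6]1)[C:2](OC)=[CH:5]2`

`CO[c:10]1[cH:7][cH:1][cH:8]c(=O)[o:6]1.FC(F)(F)[C:2]#[CH:5]>>CO[C@:10]12[CH:7]=[CH:1][C@H:8](C(=O)[O:6]1)[C:2](C(F)(F)F)=[CH:5]2`

The two reactions shown share their class: either one, taken from left to right as drawn, is a Diels-Alder reaction of a 2-pyrone with an alkyne.

One swap separates the two: the methoxy member has a methoxy group on C2 of the alkyne, where the trifluoromethyl member has a trifluoromethyl group. The rest of these notes goes for both members unless I name one. Left-hand side: two molecules. One is the pyrone, identical in both members, a six-membered ring with one ring oxygen and a carbonyl group. Its ring atoms, counted from the carbonyl carbon, are O6, C10, C7, C1 and C8, and C10 carries a methoxy group of its own. The other molecule is the alkyne, with the triple bond C2-C5 and a hydrogen on C5. Right-hand side: one bicyclic molecule. Two bonds form, C8-C2 and C10-C5, and no bond breaks. C2-C5 is a double bond on the right-hand side. In the old ring, C1-C7 rises to a double bond, and C8-C1 and C7-C10 each drop to a single bond. C8 and C10 are now the bridgeheads, linked by three bridges: the carbonyl carbon with O6, C1 with C7, and C2 with C5. The changed group sits directly on C2 on both sides, so on an atom whose bonds change. The methoxy group is attached there through its oxygen, the trifluoromethyl group through its carbon. On the left-hand side C2 is bonded to C5 alone within the alkyne; on the right-hand side it is a ring carbon bonded to C5 and C8.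

Which member has the lower, that is the more negative, reaction energy is said only for differences above 1.0 kcal/mol; neither the kind of energy nor the level changes: each number is an electronic reaction energy at B3LYP-D3(BJ)/def2-SVP; right-hand side less left-hand side, taken between the separate, relaxed molecules of the two sides: that is either member's reaction energy; the four numbers rest on the structures optimised in the gas phase.

Taken in the gas phase, the reaction energy is -41.6 kcal/mol in the methoxy member's case and -38.1 kcal/mol in the trifluoromethyl member's: the methoxy member is lower in reaction energy by 3.5 kcal/mol.

For the reaction energy in a conductor-like polarizable continuum model of toluene the calculation returns -40.7 kcal/mol for the methoxy member and -37.5 kcal/mol for the trifluoromethyl member: a difference of 3.2 kcal/mol, and the methoxy member lies lower.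

Run the trifluoromethyl member's reaction forwards and the methoxy member's backwards, on paper: the energy of that exchange is the trifluoromethyl member's reaction energy less the methoxy member's.

The shifts from the gas phase to the conductor-like model of toluene are +0.9 kcal/mol (the methoxy member) and +0.6 kcal/mol (the trifluoromethyl member); the difference reads +3.5 kcal/mol in the gas phase and +3.2 kcal/mol in the conductor-like model of toluene and so changes by 0.3 kcal/mol.

Within the class (533 counted pairs from 315 reactions), a pair's difference changes by a median of 0.3 kcal/mol, against 1.1 kcal/mol for a reaction energy alone, both as sizes; in eight pairs out of ten the change is 0.5 kcal/mol or less; a lower member can be named in the gas phase in 414 pairs: in the conductor-like model of toluene the same member is lower in 395, the other in none, and the call is too close in 19; this pair is part of that count.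

Given a further pair from this class, no correction is applied: the difference in the gas phase is taken over in the conductor-like model of toluene, and eight times out of ten that misses by 0.5 kcal/mol or less; of the 414 ranked pairs the ranking survives in 395; for a single reaction energy the median shift is 1.1 kcal/mol, two times the difference's 0.3 kcal/mol or more; the 0.5 kcal/mol reflects how the differences scatter, not how accurate the continuum model is.

This pair: a change of 0.3 kcal/mol in the difference, within the 0.5 kcal/mol that covers eight pairs in ten; and the methoxy member keeps the lower reaction energy from the gas phase to the conductor-like model of toluene.

How often such an estimate holds was counted on some computed cases of the class; for further cases it may hold less often.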